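The forecaster could see the structures, the bonds that change, the level and the medium. It could see no number of the calculation. I begin from the same place, with the step as drawn: `CC[C:8](/[CH:2]=[N:6]/C1CCCC1)=[N+:1]=[N-:4]>>CC[c:8]1[cH:2][n:6](C2CCCC2)[n:4][n:1]1`. The step drawn here, read from left to right, is a ring closure of an alpha-diazoimine to a 1,2,3-triazole.

I read the left side atom by atom. C8 carries the ethyl group. C8 also carries the diazo nitrogens, with N1 bonded to it and N4 at the end. N1 has the formal plus charge and N4 the formal minus charge. C8 is joined to C2, which has one hydrogen. C2 is double-bonded to N6. N6 carries the cyclopentyl group. So the chain runs N4, N1, C8, C2, N6, and its two ends are N4 and N6. The drawing marks one bond that forms, N6-N4. It marks none that breaks. The product on the right has a five-membered ring with three nitrogens in a row. That much I can read off. Everything beyond it needs reasoning.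

The forecaster pictured the lone pair on N6 reaching toward N4. It reasoned that the diazo unit would bend away from linearity during that approach. The forecaster argued that the electrons of the chain would reorganize into the ring. It judged that the ethyl group and the cyclopentyl group would only modulate this. It assumed the imine would need no isomerization before closure. The forecaster reasoned that bending the diazo group and reorganizing the conjugation would fix the height of the barrier. It judged that the closure should be easy. The forecaster expected a strongly stabilized ring product to make the step exothermic. It expected N6-N4 to be still long at the saddle point. It thought that distance would lie partway to the ring bond. The forecaster concluded that the transition state should be central, since the diazo bending and ring puckering should already be advanced.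

Now I turn to the calculation. Energies are given in electronic energy at ωB97M-V/def2-TZVP//B3LYP-D3(BJ)/def2-SVP in the gas phase and a barrier is counted from the minimum at the reactant end of the path, unless something else is named. The path passes a saddle point with a single imaginary frequency of 177i cm-1. Does the medium touch the barrier? Going from the gas phase to a conductor-like polarizable continuum model of acetonitrile at B3LYP-D3(BJ)/def2-SVP, in electronic energy, moves the barrier, counted from the minimum at the reactant end of the path, by 0.6 kcal/mol: the two values count as about the same. Going from the gas phase to the SMD (solvation model based on density) continuum model of acetonitrile at B3LYP-D3(BJ)/def2-SVP, in electronic energy, moves the barrier, counted from the minimum at the reactant end of the path, by 0.1 kcal/mol: the two values count as about the same. Next I go through the methods one by one. Level after level on the same structures (the saddle point and the minima on both sides, from B3LYP-D3(BJ)/def2-SVP), the barrier in electronic energy above the minimum at the reactant end of the path in the gas phase reads 6.7 kcal/mol at B3LYP-D3(BJ)/def2-SVP, 9.5 kcal/mol at M06-2X/6-31G(d), 8.8 kcal/mol at ωB97X-D/6-311+G(d,p), 7.9 kcal/mol at ωB97X-D/def2-SVP and 8.7 kcal/mol at ωB97M-V/def2-TZVP. The blind forecast of 12.0 kcal/mol for the barrier in electronic energy above the minimum at the reactant end of the path at ωB97M-V/def2-TZVP//B3LYP-D3(BJ)/def2-SVP in the gas phase proved 3.3 kcal/mol too high. The whole step carries a -29.3 kcal/mol reaction energy between the minima at the two ends of the path, in electronic energy at ωB97M-V/def2-TZVP//B3LYP-D3(BJ)/def2-SVP in the gas phase.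

Now the length of the bond being made. The optimised saddle point has N6-N4 at 2.31 Å at the transition state. The forecast of 2.10 Å for N6-N4 proved 0.21 Å too short. The closed ring has N6-N4 at 1.34 Å at the product end of the path.

By bond order is meant the Wiberg bond order in the IAO basis, by charge the IAO charge, at B3LYP-D3(BJ)/def2-SVP. How far has the ring closure come at the saddle point? I read N6-N4 with a bond order of 0.29 at the transition state. Around the ring stand C2-C8 with a bond order of 1.17, N6-C2 with a bond order of 1.74 and N1-N4 with a bond order of 2.20. The charges come in pairs. I read -0.32 e on N6 at the reactant end of the path against -0.28 e on N6 at the transition state. Then I read -0.10 e on N4 at the reactant end of the path against -0.07 e on N4 at the transition state. One measure of progress remains. N6-N4 has covered 19% of the way to its product bond order. The blind forecast that the transition state would be central does not hold: the transition state is early.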